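`CO[c:9]1nc[cH:7][n:5][n:4]1.Brc1ccc(C[C:8]#[CH:6])cc1`

Two carbon-carbon bonds have to be made, C9-C8 and C7-C6, and two ring bonds have to be broken, C9-N4 and N5-C7, in this reaction: `CO[c:9]1nc[cH:7][n:5][n:4]1.Brc1ccc(C[C:8]#[CH:6])cc1>>CO[c:9]1nc[cH:7][cH:6][c:8]1Cc1ccc(Br)cc1.[N:5]#[N:4]`. As drawn, from left to right, this step is a Diels-Alder reaction of a triazine or pyridazine with an alkyne in which dinitrogen leaves in the same kinetic step. From the saddle point the path followed at this level leads down to the aromatic ring and dinitrogen and passes the bicyclic adduct's geometry without stopping at a minimum.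

The triazine `CO[c:9]1nc[cH:7][n:5][n:4]1` is a six-membered ring of three nitrogens and three carbons. Going round it, C9 is bonded to N4, N4 to N5 and N5 to C7; from C7 the ring runs on through a carbon with one hydrogen and the third nitrogen, which closes back onto C9. C9 and C7 stand para to each other, and these are the two carbons that react. C9 carries a methoxy group through its oxygen, and C7 carries a hydrogen.

The alkyne `[CH:6]#[C:8]Cc1ccc(Br)cc1` is a terminal one. C6 carries the hydrogen, and C8 carries a methylene group that links it to a benzene ring with a bromine para to that methylene. The new bonds pair the methoxy-bearing C9 with the substituted alkyne carbon C8, and the hydrogen-bearing C7 with the hydrogen-bearing C6.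

What comes out is the pyridine `CO[c:9]1nc[cH:7][cH:6][c:8]1Cc1ccc(Br)cc1`, a new six-membered ring in which C8 and C6 have taken the place of N4 and N5. The methoxy carbon C9 now has the benzylic methylene on its neighbour C8. N4 and N5 leave as dinitrogen, `N#N`.

On geometries from B3LYP-D3(BJ)/def2-SVP throughout: electronic energies in the gas phase, with barriers from the separated molecules. +4.6 kcal/mol: by so much this step's barrier moves from B3LYP-D3(BJ)/def2-SVP, 19.7 kcal/mol, to ωB97M-V/def2-TZVP, 24.3 kcal/mol. In its class 296 steps are computed alike, median move +4.1 kcal/mol; eight of ten are found in the span from +3.0 kcal/mol to +6.4 kcal/mol: this step lies inside that span. The barrier at ωB97M-V/def2-TZVP of a next step computed alike is estimated by its barrier at B3LYP-D3(BJ)/def2-SVP with the class's median added, give or take 2.3 kcal/mol: in the class itself that held for eight of ten or more of the steps. With nothing added this step's barriers at B3LYP-D3(BJ)/def2-SVP and at ωB97M-V/def2-TZVP lie 4.6 kcal/mol apart; once the median is added the distance is 0.5 kcal/mol (the sum: 23.8 kcal/mol): within the allowance. This step is not among the 296 steps counted.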